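A: `C[C@@H](O)[C@H]1C(=O)N2C(C(=O)O)=C(S[C@H]3C[C@@H:1]([C:5](=[O:4])[N:8]([CH3:2])[CH3:7])[NH:3]C3)S[C@H]12`

B: Walk me along it, from the hydroxyethyl end.

A: The hydroxyethyl group sits on the lactam ring, and that ring is fused to a sulfur-bearing ring that carries the carboxylic acid. A sulfur atom leads out from there to a pyrrolidine, whose ring nitrogen N3 bears H3. Ring carbon C1 is bonded to N3 and to the carbonyl carbon C5, which holds O4. C5 is bonded in turn to N8, and N8 carries the methyl groups C2 and C7.

B: The moving part, then, is C5-N8, at the far end of the molecule, with the pyrrolidine as its neighbour.

A: What happens here is a rotation around the bond from carbon to nitrogen of a tertiary amide.

B: And the source of the numbers?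

A: The origin of both energies and geometries is a neural network potential, OrbMol v2.

B: Tell the blind forecast first, before any result.

A: The forecaster reasoned that turning C5-N8 only swapped the methyl groups C2 and C7, which were chemically the same, and it therefore expected start and end to lie almost level, with a small residue from imperfect relaxation of the distant ring and side chain. It took the barrier to come from breaking the conjugation between the N8 lone pair and the carbonyl, and it began from the cost of a simple dimethyl amide in the gas phase. It then judged that the branched ring carbon C1 crowded the methyl group across from O4, which raised the start and took a little off the barrier. It also saw N3 donating a weak hydrogen bond through H3 to O4 at the start, a bond that weakened at the saddle as the carbonyl grew less polarised, and this added a little. Against that, it allowed that N8 pyramidalised at the saddle and that its lone pair could accept from H3, which offset the loss and could bring the barrier down. Finally, it had C5-N8 stretch as the partial double bond was lost, while C5-O4 shortened slightly.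

B: Now the calculation.

A: Gas-phase electronic energy is meant, measured from the starting form, save where noted. The turn takes an 8.4 kcal/mol barrier in electronic energy and a free energy barrier of 8.1 kcal/mol at 298 K (Grimme's treatment of low modes). A single initial conformer lies behind the barrier. The guess for the barrier in electronic energy, 15.5 kcal/mol, ended up 7.1 kcal/mol too high.

B: And the two ends of the turn?

A: Counted from the start, the final form is 5.6 kcal/mol lower in electronic energy. In free energy at 298 K the end lies at -6.0 kcal/mol against the start. On end minus start in electronic energy the forecaster gave 0.2 kcal/mol, which is 5.8 kcal/mol too high. That leaves 14.0 kcal/mol in electronic energy for the reverse step.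

B: Where do the methyl groups travel?

A: C2 and C7 trade places: C2 is on the side of O4 before the turn, C7 after the turn. The torsion O4-C5-N8-C7 passes from about 155° through 69° in the transition structure to about 0°. The torsion angle O4-C5-N8-C2 passes from about 0° before the turn to -52° in the transition structure and to about -160° after the turn. At the saddle point C2 and C7 straddle the carbonyl plane and lean toward O4.

B: And the bonds around the axis?

A: C5-N8 moves from 1.36 Å before the turn to 1.44 Å at the saddle point and to 1.36 Å after the turn. On the axis at the transition state the forecaster offered 1.45 Å, which is 0.01 Å too long. At the saddle point the sum of the three bond angles at N8 comes to about 330°; it is 356° before the turn and 356° after the turn. At the saddle point C5-O4 stands at 1.20 Å; it is 1.22 Å before the turn and 1.22 Å after the turn.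

B: What does the pyrrolidine do meanwhile?

A: H3···N8 is 3.0 Å before the turn, 2.3 Å in the transition state and 2.6 Å after the turn. The group joined through C1-C5 turns as well. At the saddle point the torsion angle N3-C1-C5-O4 comes to -158°; it is about 180° before the turn and about -125° after the turn. With N3 anti to O4 in this starting conformer, the forecaster's guess of a hydrogen bond from H3 to O4 did not hold.

B: What was the model behind these energies trained on?

A: The potential approximates ωB97M-V in def2-TZVPD.

B: And the route across the saddle point, was it followed both ways?

A: Only one of the two ways over the top was followed.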